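I start with what is drawn: `COC(=O)[N:6]=[N+:3]=[N-:4].C[CH:9]=[CH2:2]>>COC(=O)[N:6]1[N:3]=[N:4][C@H:9](C)[CH2:2]1`. The azide `COC(=O)[N:6]=[N+:3]=[N-:4]` carries a methoxycarbonyl group on N6. N3 sits between N6 and N4, and N4 is the open end of the chain. The partner `C[CH:9]=[CH2:2]` has a methyl group on C9, and C2 is a bare methylene end. Two bonds must form: N6-C2 and N4-C9. That closes a five-membered ring. The second member keeps the same azide and swaps the methyl group for a trifluoroacetyl group: `O=C(C(F)(F)F)[CH:9]=[CH2:2]`. The swap sits directly on C9, an atom that gains a bond. The carbonyl carbon of the new group is joined to C9, and the three fluorines sit on the carbon beyond it.

So what should the swap do, from the structures alone? The forecaster reasoned that the methoxycarbonyl group would lower the orbitals of the azide. It reasoned that such an azide would pair best with a high filled orbital of the alkene. The forecaster thought the methyl group would raise that filled orbital. The trifluoroacetyl group was expected to pull both alkene orbitals down and to weaken that pairing. The forecaster mistakenly argued that the other pairing would want N4 on C2, when that pairing in fact wants N6, the nucleophilic end of the azide, on C2. From that mistaken premise it judged that N4 on C9 would be a mismatch next to the carbonyl. The forecaster concluded that the methyl member would have the lower barrier by a clear gap.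

Energies are given in electronic energy at ωB97M-V/def2-TZVP//B3LYP-D3(BJ)/def2-SVP in the gas phase and a barrier is counted from the separated molecules, unless something else is named. The blind forecast that the methyl member would have the lower barrier does not hold: the barrier in electronic energy above the separated molecules at ωB97M-V/def2-TZVP//B3LYP-D3(BJ)/def2-SVP in the gas phase for the methyl member, 21.1 kcal/mol, is higher than that for the trifluoroacetyl member, 16.3 kcal/mol. On the size of the gap, the blind forecast of 4.0 kcal/mol for the gap by which the methyl member would lie below the other, both barriers taken in electronic energy above the separated molecules at ωB97M-V/def2-TZVP//B3LYP-D3(BJ)/def2-SVP in the gas phase, came out 8.8 kcal/mol too large. Going from the methyl group to the trifluoroacetyl group on C9, the barrier in electronic energy above the separated molecules at ωB97M-V/def2-TZVP//B3LYP-D3(BJ)/def2-SVP in the gas phase of the trifluoroacetyl member lies 4.8 kcal/mol below that of the methyl member.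

Now I go through the transition states, one bond at a time. Bond orders are Wiberg bond orders in the IAO basis and charges are IAO charges, at B3LYP-D3(BJ)/def2-SVP. The swapped group stands on C9. The bond I ask about now is N4-C9. N4-C9 at the transition state of the methyl member, 2.15 Å, is shorter than that bond at the transition state of the trifluoroacetyl member, 2.33 Å. Then I turn to the other new bond, at the methylene end. N6-C2 at the transition state of the trifluoroacetyl member, 2.01 Å, is shorter than that bond at the transition state of the methyl member, 2.17 Å. Next I set the two bonds side by side inside each member. N6-C2 at the transition state of the methyl member, 2.17 Å, and N4-C9, 2.15 Å, are about the same. N6-C2 at the transition state of the trifluoroacetyl member, 2.01 Å, is shorter than N4-C9, 2.33 Å. How far along is each path? The transition state is early in both members.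

I read the charges on the two alkene carbons. The charge on C9 at the transition state of the trifluoroacetyl member, -0.24 e, is more negative than that at the transition state of the methyl member, -0.12 e, and the charge on C2 at the transition state of the methyl member, -0.22 e, is more negative than that at the transition state of the trifluoroacetyl member, -0.17 e. Then I read the two nitrogens that take the new bonds. The charge on N6 at the transition state of the trifluoroacetyl member, -0.18 e, is more positive than that at the transition state of the methyl member, -0.22 e, and the charge on N4 at the transition state of the trifluoroacetyl member, -0.08 e, is more positive than that at the transition state of the methyl member, -0.13 e.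

Now I go to where the step ends, at the ring. The reaction energy in electronic energy between the separate, relaxed molecules of the two sides at ωB97M-V/def2-TZVP//B3LYP-D3(BJ)/def2-SVP in the gas phase for the trifluoroacetyl member, -26.4 kcal/mol, is higher than that for the methyl member, -32.2 kcal/mol. One more pair of barriers remains for me to place. The barrier in electronic energy above the separated molecules at B3LYP-D3(BJ)/def2-SVP in the gas phase for the methyl member, 13.9 kcal/mol, is higher than that for the trifluoroacetyl member, 9.3 kcal/mol.

Does the N4-C9 distance at the transition state go along with the barrier here?

In this pair the lower barrier in electronic energy above the separated molecules at ωB97M-V/def2-TZVP//B3LYP-D3(BJ)/def2-SVP in the gas phase goes with the longer N4-C9 distance at the transition state.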